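Which of the two paths has the lower barrier when the diene `C=CC(=C)CC` adds across the carbon-carbon double bond of the dienophile `O=C1C=CC(=O)N1`, exo or endo, and what can be said about their transition states?

Start with the groups on and beside the reacting atoms. In the diene, `CC[C:9]([CH:2]=[CH2:6])=[CH2:7]`, the two reacting ends are the methylene carbons C6 and C7. The ethyl group sits on C9, an inner carbon of the diene that is bonded to C7 and C2. C2 carries one hydrogen and links C9 to C6. In the dienophile, `O=C1NC(=O)[CH:1]=[CH:5]1`, the double bond lies between C1 and C5, and each of these carbons carries one hydrogen. Each is also bonded to a carbonyl carbon. The two carbonyl groups are joined through the ring nitrogen, which carries a hydrogen, and this closes a five-membered imide ring.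

Two bonds must form, C6-C5 and C7-C1, so a new six-membered ring of C1, C5, C6, C2, C9 and C7 arises, fused to the imide ring. In the same step C5-C1, C6-C2 and C9-C7 each drop to a single bond, and C2-C9 rises to a double bond. Both paths make and change these same bonds. They go by the names exo and endo, and they lead to `CC[C:9]1=[CH:2][CH2:6][C@H:5]2C(=O)NC(=O)[C@H:1]2[CH2:7]1` and `CC[C:9]1=[CH:2][CH2:6][C@@H:5]2C(=O)NC(=O)[C@@H:1]2[CH2:7]1`, two structures drawn with opposite configurations at C5 and C1. These are mirror images, and each path gives both.

From the structures one would expect the carbonyl groups of the imide to be the decisive feature. The forecaster reasoned that the endo arrangement would bring the carbonyl carbons over C2 and C9 and give a stabilising contact with these central diene carbons. The forecaster judged that a small ethyl group on an open-chain diene would put little in the way of this arrangement. The exo path was expected to forgo the stabilisation and gain little in return. The forecaster expected that the endo path would have the lower barrier, and it guessed a size for the gap.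

Energies are given in electronic energy at ωB97M-V/def2-TZVP//B3LYP-D3(BJ)/def2-SVP in the gas phase, unless something else is named, and a barrier is counted from the separated molecules. On the order of the two paths, the blind forecast that the endo path would have the lower barrier holds: the barrier in electronic energy above the separated molecules at ωB97M-V/def2-TZVP//B3LYP-D3(BJ)/def2-SVP in the gas phase on the endo path, 11.1 kcal/mol, is lower than that on the exo path, 14.7 kcal/mol. The blind forecast of 2.0 kcal/mol for the gap by which the endo path would lie below the other, both barriers taken in electronic energy above the separated molecules at ωB97M-V/def2-TZVP//B3LYP-D3(BJ)/def2-SVP in the gas phase, came out 1.6 kcal/mol too small, which counts as a hit.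

In the calculation, the endo path is favoured over the exo path, of the paths computed. Between the two paths, the barrier in electronic energy above the separated molecules at ωB97M-V/def2-TZVP//B3LYP-D3(BJ)/def2-SVP in the gas phase of the endo path lies 3.6 kcal/mol below that of the exo path.

What do the two transition states look like? In each, the reacting atoms form a ring of six atoms. The comparison rests on bond orders and charges, and the charges are IAO charges and the bond orders are of Wiberg's kind, in the IAO basis, at B3LYP-D3(BJ)/def2-SVP. On the position along the path, the transition state is early in both paths. The two new bonds can be compared path by path: C7-C1 and C6-C5 are about equally far along at the exo transition state, and C7-C1 and C6-C5 are about equally far along at the endo transition state. Set side by side, the two paths are about the same in the mean share of their change in bond order that the two forming bonds have made, the charge on C6, the charge on C7, the charge on C5, the charge on C1 and the synchronicity, all at the transition state.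

The reaction energy in electronic energy between the separate, relaxed molecules of the two sides at ωB97M-V/def2-TZVP//B3LYP-D3(BJ)/def2-SVP in the gas phase on the exo path, -49.8 kcal/mol, is higher than that on the endo path, -51.8 kcal/mol, a gap that can only come from the conformers computed. For the same two saddle points, the barrier in electronic energy above the separated molecules at B3LYP-D3(BJ)/def2-SVP in the gas phase on the exo path, 7.9 kcal/mol, is higher than that on the endo path, 4.1 kcal/mol.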